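`FC(F)(F)/[CH:8]=[CH:9]/[CH+][C:4](Cl)=[CH2:1]`

A trifluoromethyl group sits on C8 and a chlorine atom sits on C4 in the reaction as drawn, `FC(F)(F)/[CH:8]=[CH:9]/[CH+][C:4](Cl)=[CH2:1]>>FC(F)(F)[C@@H:8]1[CH2:1][C+:4](Cl)C=[CH:9]1`. The step drawn here, read from left to right, is a 4 pi electrocyclic ring closure of a pentadienyl cation. The reactant is an open chain of five carbons, and the positive charge is drawn on the middle one, which has no label and carries one hydrogen. On one side of that carbon lies C4, which holds the chlorine and is double-bonded to C1, a methylene end with two hydrogens. On the other side lies C9, which carries one hydrogen and is double-bonded to C8. C8, at the other end of the chain, carries one hydrogen and the trifluoromethyl group. The chlorine therefore stands on a direct neighbour of the charged carbon, while the trifluoromethyl group stands two bonds away from that carbon. The two ends of the chain are the atoms that join. C1-C8 forms, and it is the one new bond between atoms that were apart in the reactant. C1-C4 drops to a single bond, and C9-C8 drops to a single bond. The product is a five-membered ring made of those same five carbons. In it, C8 is a stereocentre bearing hydrogen, the trifluoromethyl group, C1 and C9. C1 is a ring methylene between C4 and C8. C4 bears the chlorine and now the positive charge, and a new double bond joins C9 to the carbon that was charged in the reactant. Both barriers are electronic energies in the gas phase, counted from the reactant at its lowest located minimum, on geometries from B3LYP-D3(BJ)/def2-SVP. The barrier of this step: 11.0 kcal/mol at M06-2X/def2-TZVP; 9.7 kcal/mol at ωB97M-V/def2-TZVP; the move, -1.3 kcal/mol. Eight of ten of the 188 steps of its class computed alike show a move between -1.7 kcal/mol and -0.8 kcal/mol, with a median of -1.2 kcal/mol: this step lies inside that span. What to allow for on a next step of this class computed alike: 0.5 kcal/mol around the barrier at M06-2X/def2-TZVP with the class's median added, as in eight of ten or more of these steps. For this step the sum is 9.8 kcal/mol and the barrier at ωB97M-V/def2-TZVP 9.7 kcal/mol: 0.1 kcal/mol apart, within the allowance; without the median added the miss is 1.3 kcal/mol; this step is one of the 188 steps counted.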